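As drawn, both reactions join a ketene to the same difluorinated benzaldehyde, `[O:3]=[CH:4]c1cc(F)cc(F)c1`, in which C4 is the aldehyde carbon and O3 its oxygen. The two ketenes, `O=[C:5]=[CH:7]c1cccs1` and `O=[C:5]=[CH:7]F`, differ in one group: C7, the terminal carbon beside the central carbon C5, bears a 2-thienyl ring in one and a fluorine atom in the other. Two bonds form, C7-C4 and C5-O3. The product as drawn is a four-membered lactone. The varied group therefore sits directly on an atom that gains a bond.

From these structures the forecaster expected the fluoro member to have the lower barrier. It reasoned that fluorine would pull density out of the ketene and would make C5 more electrophilic. It reasoned that fluorine would also stabilise anionic character developing on C7. The 2-thienyl ring could delocalise charge on C7, but the forecaster thought that the same conjugation would already stabilise the starting ketene and would be partly lost as C7 pyramidalised. The forecaster guessed a figure for the gap between the two barriers.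

What follows is electronic energy at ωB97M-V/def2-TZVP on geometries from B3LYP-D3(BJ)/def2-SVP in the gas phase wherever nothing else is named, with each barrier counted from the separated molecules. The blind forecast that the fluoro member would have the lower barrier holds: the barrier in electronic energy above the separated molecules at ωB97M-V/def2-TZVP//B3LYP-D3(BJ)/def2-SVP in the gas phase for the fluoro member, 13.3 kcal/mol, is lower than that for the 2-thienyl member, 21.6 kcal/mol. As for the size of the gap, the blind forecast of 3.0 kcal/mol for the gap by which the fluoro member would lie below the other, both barriers taken in electronic energy above the separated molecules at ωB97M-V/def2-TZVP//B3LYP-D3(BJ)/def2-SVP in the gas phase, came out 5.3 kcal/mol too small. In the direct comparison, the barrier in electronic energy above the separated molecules at ωB97M-V/def2-TZVP//B3LYP-D3(BJ)/def2-SVP in the gas phase of the 2-thienyl member lies 8.3 kcal/mol above that of the fluoro member.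

The varied group stands on C7. The bond to look at next is C7-C4. In the optimised structures, C7-C4 at the transition state of the fluoro member, 2.45 Å, is shorter than that bond at the transition state of the 2-thienyl member, 2.70 Å. The bond orders are of Wiberg's kind, in the IAO basis, at B3LYP-D3(BJ)/def2-SVP. On that scale, the share of its change in bond order that C7-C4 has made at the transition state of the 2-thienyl member, 14%, is smaller than that at the transition state of the fluoro member, 22%.

The other new bond, C5-O3, closes on the central ketene carbon. C5-O3 at the transition state of the 2-thienyl member, 1.69 Å, is shorter than that bond at the transition state of the fluoro member, 1.80 Å, and the share of its change in bond order that C5-O3 has made at the transition state of the fluoro member, 39%, is smaller than that at the transition state of the 2-thienyl member, 50%. C5-O3 is further along than C7-C4 at the transition state of the 2-thienyl member. Along the reaction coordinate, the transition state is early in both members.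

Where the step ends, the reaction energy in electronic energy between the separate, relaxed molecules of the two sides at ωB97M-V/def2-TZVP//B3LYP-D3(BJ)/def2-SVP in the gas phase for the 2-thienyl member, -31.3 kcal/mol, is higher than that for the fluoro member, -41.6 kcal/mol.

Does the C5-O3 distance at the transition state go along with the barrier in this pair?

In this pair the lower barrier in electronic energy above the separated molecules at ωB97M-V/def2-TZVP//B3LYP-D3(BJ)/def2-SVP in the gas phase goes with the longer C5-O3 distance at the transition state.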